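Which bonds change in the reaction `COC[C:11](=[CH:4]/[CH:2]=[CH2:6])/[CH:7]=[CH:1]\[CH3:10]>>COC[C:11](/[CH:4]=[CH:2]\[CH3:6])=[CH:7]/[CH:1]=[CH2:10]`, and how high is its barrier?

The reactant is an open chain of seven carbons, C6, C2, C4, C11, C7, C1 and C10, with a methoxymethyl group as its one substituent, on the central carbon C11. C2-C6, C11-C4 and C1-C7 are drawn as double bonds; C4-C2, C7-C11 and C10-C1 are drawn as single bonds. At one end of the chain, C10 is a methyl carbon, and H10 is one of its three hydrogens. At the other end, C6 is a methylene carbon with two hydrogens. C1, next to C10, and C2, next to C6, each bear one hydrogen and no further group, and so do C4 and C7 on either side of C11.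

As drawn, from left to right, this step is a [1,7]-sigmatropic hydrogen shift.

H10 is the atom that changes its partner: the H10-C10 bond breaks and the H10-C6 bond forms. These are the only two bonds that break or form, and the other six changes are changes of order along the chain. C10-C1, C7-C11 and C4-C2 each rise to a double bond. C1-C7, C11-C4 and C2-C6 each drop to a single bond. The bonds of the methoxymethyl group stay as drawn. In the product, C6 is a new methyl carbon bearing the former H10, C10 is a new methylene end, and C11 bears its double bond to C7. The plain structure of the product is identical to that of the reactant, with the two ends of the chain exchanged.

Both barriers count from the reactant at its lowest located minimum, at B3LYP-D3(BJ)/def2-SVP in the gas phase, with geometries and harmonic frequencies of that level; in this class one molecule passes through the saddle point. Vibrations keep half a quantum each even at absolute zero: the zero-point energy; its change on the way to the saddle point goes into the barrier. In electronic energy 20.4 kcal/mol, with zero-point energy 18.1 kcal/mol: this reaction's correction comes to -2.3 kcal/mol. In the 333 reactions counted for this class the median correction is -2.6 kcal/mol, four in five from -3.0 kcal/mol to -2.2 kcal/mol. Taking 2.6 kcal/mol off the electronic barrier of each of these reactions gave the one with zero-point energy to within 0.4 kcal/mol in at least four cases in five: the margin to keep. Here: 17.8 kcal/mol with the median correction, 18.1 kcal/mol by the calculation: 0.3 kcal/mol apart, inside the margin. This step's electronic barrier is better taken from ωB97M-V/def2-TZVP, which on the same geometries gives 27.8 kcal/mol.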